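In `CO[C:1](=[CH2:3])[O:5][CH2:6]/[CH:4]=[CH:7]/c1ccncc1>>CO[C:1]([CH2:3][C@H:7](c1ccncc1)[CH:4]=[CH2:6])=[O:5]`, C1 carries a methoxy group, is doubly bonded to the methylene carbon C3 and is joined through O5 to the methylene carbon C6. C6 stands next to C4, C4 is doubly bonded to C7, and C7 bears a pyridine ring. As drawn, from left to right, this step is a Claisen-type [3,3]-sigmatropic rearrangement of an allyl vinyl or allyl aryl ether, sulfide or amine. C3-C7 forms and O5-C6 breaks. C1-O5 rises to a double bond, C6-C4 rises to a double bond, and C3-C1 and C4-C7 each drop to a single bond. The reacting atoms form a ring of six atoms, and its shape at the transition state is a boat.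

From these structures one would expect the new ester carbonyl to make the step clearly downhill. The forecaster reasoned that the pyridine ring would lose its conjugation with the alkene. A disubstituted alkene traded for a terminal one should also take back part of the driving force. For the barrier, the forecaster expected the methoxy group on C1 to help the bond-forming half of the process. The forecaster reasoned that the boat shape should carry a penalty. The pyridine ring on C7 should offset part of that penalty, though less well than a plain phenyl ring would.

Unless the sentence names something else, read every energy as electronic energy at ωB97M-V/def2-TZVP on geometries from B3LYP-D3(BJ)/def2-SVP in the gas phase and every barrier as measured from the reactant at its lowest located minimum. The calculation finds a barrier that comes to 26.6 kcal/mol in electronic energy above the reactant at its lowest located minimum at ωB97M-V/def2-TZVP//B3LYP-D3(BJ)/def2-SVP in the gas phase. The blind forecast of 29.0 kcal/mol for the barrier in electronic energy above the reactant at its lowest located minimum at ωB97M-V/def2-TZVP//B3LYP-D3(BJ)/def2-SVP in the gas phase turned out 2.4 kcal/mol too high.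

The next kind of energy brings a barrier that comes to 24.9 kcal/mol in electronic energy with zero-point energy above the reactant at its lowest located minimum at ωB97M-V/def2-TZVP//B3LYP-D3(BJ)/def2-SVP in the gas phase. Enthalpy follows, with a barrier that comes to 24.7 kcal/mol in enthalpy above the reactant at its lowest located minimum at ωB97M-V/def2-TZVP//B3LYP-D3(BJ)/def2-SVP in the gas phase. The next quantity is the one that fixes the rate constant of a step. The harmonic treatment yields a barrier that comes to 26.0 kcal/mol in free energy (harmonic, 1 atm) above the reactant at its lowest located minimum at ωB97M-V/def2-TZVP//B3LYP-D3(BJ)/def2-SVP in the gas phase. The treatment of low modes brings a barrier that comes to 25.5 kcal/mol in free energy (low modes after Grimme, 1 atm) above the reactant at its lowest located minimum at ωB97M-V/def2-TZVP//B3LYP-D3(BJ)/def2-SVP in the gas phase. With the other standard state, the harmonic treatment yields a barrier that comes to 26.0 kcal/mol in free energy (harmonic, 1 M) above the reactant at its lowest located minimum at ωB97M-V/def2-TZVP//B3LYP-D3(BJ)/def2-SVP in the gas phase. The low-mode treatment at that standard state yields a barrier that comes to 25.5 kcal/mol in free energy (low modes after Grimme, 1 M) above the reactant at its lowest located minimum at ωB97M-V/def2-TZVP//B3LYP-D3(BJ)/def2-SVP in the gas phase.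

The starting point of the count is a choice as well. The minimum at the reactant end of the path is a starting point of its own. Counted from there, the saddle point stands at a barrier that comes to 21.6 kcal/mol in electronic energy above the minimum at the reactant end of the path at ωB97M-V/def2-TZVP//B3LYP-D3(BJ)/def2-SVP in the gas phase.

The path ends at `[CH2:6]=[CH:4][C@H:7]([CH2:3][C:1](=[O:5])OC)c1ccncc1`. In this product C7 carries the pyridine ring, a vinyl group and the methylene carbon C3 of the ester. The step has a -33.0 kcal/mol reaction energy in electronic energy between the reactant and the product, each at its lowest located minimum at ωB97M-V/def2-TZVP//B3LYP-D3(BJ)/def2-SVP in the gas phase. The blind forecast of -22.0 kcal/mol for the reaction energy in electronic energy between the reactant and the product, each at its lowest located minimum at ωB97M-V/def2-TZVP//B3LYP-D3(BJ)/def2-SVP in the gas phase turned out 11.0 kcal/mol too high. The path has a -36.3 kcal/mol reaction energy in electronic energy between the minima at the two ends of the path at ωB97M-V/def2-TZVP//B3LYP-D3(BJ)/def2-SVP in the gas phase. The path also has a -33.9 kcal/mol reaction energy in electronic energy between the minima at the two ends of the path at B3LYP-D3(BJ)/def2-SVP in the gas phase.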